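Across this step every bond stays in place: the same atoms are joined to the same atoms, and start and end carry one and the same drawing. What I want to talk through with you is the shape alone.

Here is molecule A, `FC(F)(F)c1ccc2nc([c:6]([c:5]([c:3]2[cH:2]1)-[c:4]1[cH:8]c(cc[c:7]1[O:1]C)Cl)SC[C@@H](O)CN1CCN(C)CC1)O`. Its core is a quinoline with a hydroxy group beside the ring nitrogen and a trifluoromethyl group on the benzene half, and a thioether chain runs from that core through a secondary alcohol to a methylpiperazine. Attached to the core by C4-C5 is a phenyl ring that also carries chlorine. Beside it put molecule B, `n1[c:12](-[c:19]2[cH:18]sc(n2)N(C(=O)C)C(=O)C)[n:10](-[c:17]2[c:15](cc(OC)c[cH:13]2)[O:11]C)[c:14](n1)[SH:9]`. Its core is a triazole whose N10 holds a dimethoxyphenyl ring through N10-C17, and the triazole also carries a thiol and a thiazole; that thiazole in turn holds a nitrogen with two acetyl groups.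

In each the step is a biaryl-type turn through the plane. The phenyl side of each axis is built the same way. The other side differs: in molecule A the axis ends on a carbon of a fused ring system, and in molecule B it ends on a nitrogen of an unfused ring.

Structures and energies were obtained with the neural network potential OrbMol v2. Start with molecule A. Around C4-C5 of molecule A, C7 bears a methoxy group, C8 bears a hydrogen, C6 bears a sulfur substituent and C3 belongs to a fused ring. At the transition state C7 of molecule A faces C3 and C8 faces C6. Before the turn the twist about C4-C5 of molecule A is about 65°, at the transition state 8°, after the turn about 65°. Keep two atoms in view here: O1 is the oxygen on C7, and H2 is the hydrogen on the ring atom next to C3, on the benzene half of the quinoline. At the transition state, where C7 of molecule A meets C3, O1···H2 is down to 2.14 Å.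

Barriers count from the first minimum, in gas-phase electronic energy. The energy profile gives a 32.0 kcal/mol barrier for molecule A. Each barrier comes from one starting conformer only. The end minus the start of molecule A is 0.6 kcal/mol, too little to call one the lower.

Turn now to molecule B. Of the four atoms beside the axis of molecule B, C12 bears an aryl ring, C14 bears a sulfur substituent, C13 bears a hydrogen and C15 bears a methoxy group. At the transition state C14 of molecule B faces C13 and C12 faces C15. Before the turn the twist about N10-C17 of molecule B is about 65°, at the transition state 6°, after the turn about 60°. The torsion angle C14-N10-C17-C15 of molecule B measures -179° in the transition structure. Here S9 is the thiol sulfur on C14, H13 sits on C13, C19 is the thiazole carbon attached to C12, and O11 is the oxygen on C15. At the saddle point, where C14 of molecule B meets C13, S9···H13 is down to 2.19 Å. At the saddle point, where C12 of molecule B meets C15, C19···O11 is down to 2.51 Å. N10-C17 of molecule B moves from 1.42 Å through 1.45 Å at the saddle to 1.42 Å. C12-C19 of molecule B turns as well on the way.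

This second profile holds a 23.2 kcal/mol barrier for molecule B and a barrier of 19.6 kcal/mol for the way back of molecule B. The potential approximates ωB97M-V in def2-TZVPD. Counted from the start, the final form of molecule B is 3.6 kcal/mol higher. Each molecule has a single computed transition state here, and more may exist.

Now lay the numbers side by side. Molecule A has the higher barrier, 8.8 kcal/mol above that of molecule B. Look back at the drawings once again: a quinoline with a piperazine chain on one side, a triazole with a diacetylated thiazole on the other. These are different molecules, so a gap in barrier need not come from the axis alone.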